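The bonds that have to change are read off the labelled reaction `C[C@@H:9]1[C:8](=[O:7])[CH2:6][CH:4]=[C:5]1c1cc(F)cc(F)c1>>C/[CH:9]=[C:5](\c1cc(F)cc(F)c1)[CH:4]=[CH2:6].[C-:8]#[O+:7]`: C9-C8 and C6-C8 have to break, and no new bond joins atoms that are apart in the reactant. The step drawn here, read from left to right, is a cheletropic loss of carbon monoxide from a cyclic ketone to a diene.

The reactant is a cyclopentenone, a five-membered ring of carbon atoms that runs C8, C9, C5, C4, C6 and back to C8. C8 is the ketone carbon and carries O7 through a double bond. C9 is a stereocentre and bears a methyl group and one hydrogen. C5 bears a phenyl ring with two fluorine atoms, each meta to C5, and a double bond joins C5 to C4, which bears one hydrogen. C6 is a methylene carbon between C4 and C8. The saturated ring carbons C9 and C6 thus separate the ketone carbon from the double bond on either side.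

C9-C8 breaks and C6-C8 breaks, and C8 and O7 leave the ring as carbon monoxide, in which C8-O7 rises to a triple bond. In the remaining four-carbon chain, C9-C5 rises to a double bond, C4-C6 rises to a double bond, and C5-C4 drops to a single bond. The new molecule is an open-chain diene with a terminal methylene group at C6. C4 still bears its hydrogen, C5 its aryl ring, and C9 its methyl group and hydrogen. C9 is now a trigonal alkene carbon, and the drawn geometry places its methyl group cis to the aryl ring on C5.

Both barriers count from the reactant at its lowest located minimum, at B3LYP-D3(BJ)/def2-SVP in the gas phase, with geometries and harmonic frequencies of that level; in this class one molecule passes through the saddle point. Added here is the change in zero-point energy, the energy that a molecule's vibrations keep even at absolute zero. This reaction's barrier: 53.6 kcal/mol in electronic energy, 51.1 kcal/mol with zero-point energy; the correction is -2.5 kcal/mol. In the 383 reactions counted for this class the median correction is -2.5 kcal/mol, four in five from -2.8 kcal/mol to -2.3 kcal/mol. Taking 2.5 kcal/mol off the electronic barrier of each of these reactions gave the one with zero-point energy to within 0.3 kcal/mol in at least four cases in five: the margin to keep. 53.6 kcal/mol less 2.5 kcal/mol leaves 51.1 kcal/mol; computed: 51.1 kcal/mol; the gap, 0.0 kcal/mol, lies inside the margin.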